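The dipole `c1ccc([C:4]#[N+:3][S-:5])cc1` is a chain of three atoms: C4 carries a phenyl group and is triple-bonded to N3, and N3 is bonded to S5. N3 bears a formal positive charge and S5 a formal negative charge. The alkyne `Brc1ccc([C:8]#[CH:9])cc1` has two different ends: C8 carries the para-bromophenyl group and C9 carries a hydrogen.

Which bonds must form? Each end of the dipole, C4 and S5, has to bond to one alkyne carbon, and two pairings are open. Two bonds form on each path. One pairing is drawn as `c1ccc([C:4]#[N+:3][S-:5])cc1.Brc1ccc([C:8]#[CH:9])cc1>>Brc1ccc(-[c:8]2[s:5][n:3][c:4](-c3ccccc3)[cH:9]2)cc1`: C4-C9 forms and S5-C8 forms. This is the substituted carbon at sulfur path, and its product is `Brc1ccc(-c2cc(-c3ccccc3)ns2)cc1`. The other pairing is drawn as `c1ccc([C:4]#[N+:3][S-:5])cc1.Brc1ccc([C:8]#[CH:9])cc1>>Brc1ccc(-[c:8]2[c:4](-c3ccccc3)[n:3][s:5][cH:9]2)cc1`: C4-C8 forms and S5-C9 forms. This is the substituted carbon at carbon path, and its product is `Brc1ccc(-[c:8]2[cH:9][s:5][n:3][c:4]2-c2ccccc2)cc1`. Each product is a five-membered ring of sulfur, nitrogen and three carbons. On the path at sulfur, C9 stands between the two aryl-bearing carbons; on the path at carbon, C4 and C8 are bonded to each other.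

What would one expect from these structures? The forecaster reasoned that orbital matching should count here. It reasoned that the dipole would have its largest occupied-orbital coefficient on S5 and its largest empty-orbital coefficient on C4. It thought that the aryl ring on C8 would push the larger coefficients of the alkyne onto the terminal carbon C9. The forecaster expected that large would pair with large, C4 with C9 and S5 with C8. The forecaster pictured the two aryl groups having to twist against each other on the path at carbon. It thought that a long, soft sulfur contact would tolerate the aryl neighbour at C8 with ease. The forecaster expected that the substituted carbon at sulfur path would have the lower barrier, and it guessed a definite gap between the two paths.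

The level is ωB97M-V/def2-TZVP//B3LYP-D3(BJ)/def2-SVP in the gas phase, the energies are given in electronic energy and a barrier is counted from the separated molecules, unless something else is named. The blind forecast that the substituted carbon at sulfur path would have the lower barrier does not hold: the barrier in electronic energy above the separated molecules at ωB97M-V/def2-TZVP//B3LYP-D3(BJ)/def2-SVP in the gas phase on the substituted carbon at sulfur path, 11.6 kcal/mol, is higher than that on the substituted carbon at carbon path, 8.9 kcal/mol. For the gap itself, the blind forecast of 2.5 kcal/mol for the gap by which the substituted carbon at sulfur path would lie below the other, both barriers taken in electronic energy above the separated molecules at ωB97M-V/def2-TZVP//B3LYP-D3(BJ)/def2-SVP in the gas phase, came out 5.2 kcal/mol too large.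

How do the two transition states look? For these structures, by bond order is meant the Wiberg bond order in the IAO basis, by charge the IAO charge, at B3LYP-D3(BJ)/def2-SVP. The transition state is early in both paths. C4-C9 has covered 21% of the way to its product bond order at the transition state of the substituted carbon at sulfur path, and S5-C8 has covered 14% of the way to its product bond order. Turning to the other pairing, C4-C8 has covered 17% of the way to its product bond order at the transition state of the substituted carbon at carbon path, and S5-C9 has covered 27% of the way to its product bond order.

How do the two paths compare in energy? Side by side, the barrier in electronic energy above the separated molecules at ωB97M-V/def2-TZVP//B3LYP-D3(BJ)/def2-SVP in the gas phase of the substituted carbon at sulfur path lies 2.7 kcal/mol above that of the substituted carbon at carbon path. In the calculation, the substituted carbon at carbon path is favoured over the substituted carbon at sulfur path, of the paths computed. The energies of the optimised geometries themselves give a second comparison, in which the barrier in electronic energy above the separated molecules at B3LYP-D3(BJ)/def2-SVP in the gas phase on the substituted carbon at sulfur path, 6.6 kcal/mol, is higher than that on the substituted carbon at carbon path, 5.0 kcal/mol.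

Both products hold the same atoms, with S5 bonded to a different alkyne carbon. How do the two reaction energies compare? The reaction energy in electronic energy between the separate, relaxed molecules of the two sides at ωB97M-V/def2-TZVP//B3LYP-D3(BJ)/def2-SVP in the gas phase on the substituted carbon at carbon path, -85.1 kcal/mol, and that on the substituted carbon at sulfur path, -86.0 kcal/mol, are about the same.

Which atoms of the transition states carry different charges? At the dipole carbon, the charge on C4 at the transition state of the substituted carbon at carbon path, 0.12 e, and that at the transition state of the substituted carbon at sulfur path, 0.12 e, are about the same. At the sulfur end, the charge on S5 at the transition state of the substituted carbon at carbon path, 0.09 e, is more positive than that at the transition state of the substituted carbon at sulfur path, 0.03 e. Among the alkyne carbons, the calculation finds -0.24 e on C9 at the transition state of the substituted carbon at sulfur path and -0.01 e on C8. The other pairing has -0.21 e on C9 at the transition state of the substituted carbon at carbon path and -0.09 e on C8.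

Does the charge on S5 go along with the barrier here?

In this pair the lower barrier in electronic energy above the separated molecules at ωB97M-V/def2-TZVP//B3LYP-D3(BJ)/def2-SVP in the gas phase goes with the more positive charge on S5 at the transition state.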